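`C[Si](C)(C)[C:4]1=[CH:6][C@@H:1](C)[S:3](=O)(=O)[CH2:5]1`

Two bonds have to break, C1-S3 and C5-S3, and the step as drawn is `C[Si](C)(C)[C:4]1=[CH:6][C@@H:1](C)[S:3](=O)(=O)[CH2:5]1>>C[Si](C)(C)[C:4](/[CH:6]=[CH:1]/C)=[CH2:5].O=[S:3]=O`. Both belong to S3. Once they are gone, S3 leaves with its two oxygens. No atom gains a new partner. The rest is bookkeeping along the carbon chain. C1-C6 rises to a double bond. C4-C5 rises to a double bond. C6-C4 drops to a single bond. That gives me four carbons in a row, C5, C4, C6, C1, with a double bond at each end of the row.

The step drawn here, read from left to right, is a cheletropic loss of sulfur dioxide from a 3-sulfolene to a diene.

Now I read the left side atom by atom. The drawn ring has five members. S3 stands between C1 and C5 and carries the two oxygens. C1 carries a methyl group and one hydrogen, and it is drawn with a defined configuration. C5 is a methylene. C4 carries the trimethylsilyl group. C6 carries one hydrogen. So the two carbons on S3 differ: one has the methyl group, the other has only hydrogens.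

Then the right side. Two species stand there: the diene `[CH2:5]=[C:4](/[CH:6]=[CH:1]/C)[Si](C)(C)C` and the sulfur dioxide `O=S=O`. In the diene, the silyl group is still on C4 and the methyl group is still on C1. C5 is now a terminal methylene. I am settled on what has to change.

What stays open is how it happens. Where on the path does the transition state lie? How high is it? Do C1-S3 and C5-S3 change together, or one after the other? Does the path run in a single stretch? And how does the product end stand against the reactant end?

I fix my terms now. Energies are given in electronic energy at B3LYP-D3(BJ)/def2-SVP in the gas phase, unless something else is named, and a barrier is counted from the minimum at the reactant end of the path. Also, the bond orders are of Wiberg's kind, in the IAO basis.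

I start from the reactant end and go forward. What I watch are the two distances from S3, with the energy beside them.

At 26% of the stretch of the path in which the bonds change the electronic energy at B3LYP-D3(BJ)/def2-SVP in the gas phase is 11.9 kcal/mol above the minimum at the reactant end of the path, with C1-S3 at 2.09 Å (bond order 0.56), C5-S3 at 1.89 Å (0.69).

Next I look for the top of the climb. The transition state lies at 56% of the stretch of the path in which the bonds change. Judged by how far the bond changes have come, the transition state is central.

Now its height. The climb comes out as an 18.8 kcal/mol barrier in electronic energy above the minimum at the reactant end of the path at B3LYP-D3(BJ)/def2-SVP in the gas phase. Beside it stands a 33.2 kcal/mol barrier in electronic energy above the minimum at the reactant end of the path at ωB97M-V/def2-TZVP//B3LYP-D3(BJ)/def2-SVP in the gas phase.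

I go back to my question on the two bonds to sulfur. For each one I ask where on the path it reaches the middle of its change. C1-S3 is half changed at 47% of the stretch of the path in which the bonds change, and C5-S3 is half changed at 58% of that stretch.

The shape of the whole path comes next. The path runs in one stage.

I go on over the top and take one more point, with the same two distances in view.

At 99% of the stretch of the path in which the bonds change the electronic energy at B3LYP-D3(BJ)/def2-SVP in the gas phase is 9.5 kcal/mol above the minimum at the reactant end of the path, with C1-S3 at 2.88 Å (bond order 0.05), C5-S3 at 2.78 Å (0.08).

The point at 99% of that stretch is not the path's end: its energy stands 7.1 kcal/mol above the minimum at the product end of the path.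

The step as a whole carries a reaction energy in electronic energy between the minima at the two ends of the path at B3LYP-D3(BJ)/def2-SVP in the gas phase that comes to 2.4 kcal/mol. This step's reaction energy is better taken from ωB97M-V/def2-TZVP, which on the same geometries gives +16.0 kcal/mol.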